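Which groups sit on the reacting atoms? In `C=[C:1](N)[C:6]([OH:8])=[C:5](C)C>>[H]/[O+:8]=[C-:6]\[C:5](C)(C)[C:1](=C)N`, C1 carries an amino group and a methylene end, C6 carries a hydroxyl group through O8, and C5 carries two methyl groups. This step is classed by the bonds that change in it: a carbon-carbon bond forms, a carbon-carbon bond breaks, a carbon-oxygen single bond becomes a double bond and a carbon-carbon double bond becomes a single bond; the other members are steps that start from one molecule, taken from a public data set and computed anew, that share this pattern. For the class it counts which bonds change and which of them share an atom, nothing else in the molecule; no member has more than 10 non-hydrogen atoms.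

What kind of molecule is the reactant? It is an open-chain diene with four carbon atoms in its backbone: the methylene end is double-bonded to C1, C1 is singly bonded to C6, and C6 is double-bonded to C5. Its amino group and its hydroxyl group stand on the two inner carbons of that diene.

Which bonds change? C1-C5 forms and C6-C1 breaks, which transfers C1, with its amino group and methylene end, from C6 to C5. C6-O8 rises to a double bond, and C6-C5 drops to a single bond.

What shape does the transition state take? Three of the four labelled atoms form a ring there, and the other labelled atom lies outside it.

What is new in the product? C5 is now a quaternary carbon, bonded to C1, C6 and its two methyl groups. C6 has two neighbours, O8 and C5, and is drawn with a negative formal charge. O8 bears a hydrogen and a positive formal charge.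

On geometries from B3LYP-D3(BJ)/def2-SVP throughout: electronic energies in the gas phase, with barriers from the minimum at the reactant end of the path.

74.2 kcal/mol at B3LYP/def2-SVP, 73.4 kcal/mol at B3LYP-D3(BJ)/def2-SVP: this step's barrier moves by -0.8 kcal/mol between the two. The class's own record, 73 steps computed alike: a median move of -0.4 kcal/mol, eight of ten from -0.9 kcal/mol to +0.3 kcal/mol: this step lies inside that span. A small median move, -0.4 kcal/mol: the allowance is what to mind; the barrier at B3LYP-D3(BJ)/def2-SVP of a next step computed alike is estimated by its barrier at B3LYP/def2-SVP with the class's median added, give or take 0.7 kcal/mol: in the class itself that held for eight of ten or more of the steps. This step's own two misses: 0.8 kcal/mol with nothing added, 0.4 kcal/mol with the median added (73.8 kcal/mol against 73.4 kcal/mol); the second is within the allowance. This step is itself among the 73 steps counted.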